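`CC[S@@:8]([CH2:9][CH3:1])=[N:7]S(=O)(=O)COC`

Sulfur S8 of the sulfilimine `CC[S:8]([CH2:9][CH3:1])=[N:7]S(=O)(=O)COC` carries two ethyl groups and a double bond to nitrogen N7, and N7 bears a sulfonyl group whose sulfur holds two oxygens and a methoxymethyl group. The reaction as drawn is `CC[S@@:8]([CH2:9][CH3:1])=[N:7]S(=O)(=O)COC>>[CH2:1]=[CH2:9].CC[S:8][NH:7]S(=O)(=O)COC`. The step drawn here, read from left to right, is a syn elimination of a sulfilimine over five centres, the nitrogen taking the beta hydrogen, giving an alkene and a sulfenamide. One ethyl group on S8 takes part: its methylene carbon C9 is bonded to S8, and its methyl carbon C1 carries H1 and two further hydrogens. The H1-N7 bond forms, the H1-C1 bond breaks, and the C9-S8 bond breaks. C1-C9 rises to a double bond in ethene, `[CH2:1]=[CH2:9]`, where each of the two carbons carries two hydrogens. The sulfur-nitrogen bond, drawn double in the reactant, is drawn single in the sulfenamide `CC[S:8][NH:7]S(=O)(=O)COC`, where N7 carries the former H1 beside S8 and the sulfonyl group. Barriers are heights above the reactant at its lowest located minimum; the structures are the gas-phase ones throughout, and a solvent model is laid on them in single-point calculations; all barriers rest on electronic energies from B3LYP-D3(BJ)/def2-SVP. For this step a barrier of 24.6 kcal/mol in the gas phase stands beside one of 27.9 kcal/mol in a conductor-like polarizable continuum model of acetonitrile, a shift of +3.3 kcal/mol with the change of medium. Taking the 75 counted steps of the class together, the barrier shifts by a median of +3.2 kcal/mol, in eight of ten steps by +1.2 kcal/mol to +4.6 kcal/mol; this step, itself counted, lies within that span. Should a further step of the class come up, add 3.2 kcal/mol to the value in the gas phase, and the result estimates that step's barrier in the conductor-like model of acetonitrile, in most cases within 2.0 kcal/mol (so far does the span reach from its median); the margin is on the shift alone, not on how true the continuum model is; with 2.0 kcal/mol of margin on 3.2 kcal/mol, eight cases of ten share the sign of the shift, while its size runs from +1.2 kcal/mol to +4.6 kcal/mol. For the step at hand, 24.6 kcal/mol plus 3.2 kcal/mol gives 27.8 kcal/mol; the barrier computed in the conductor-like model of acetonitrile is 27.9 kcal/mol; the two lie 0.1 kcal/mol apart, inside the margin; had nothing been added, 3.3 kcal/mol would lie between the two.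

How often such an estimate holds was counted on some computed cases of the class; for further cases it may hold less often.

This step's gas-phase barrier is better taken from ωB97M-V/def2-TZVP, which on the same geometries gives 35.5 kcal/mol.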